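`C[S@@+:4]([CH-:8]c1ccoc1)[CH:2]1CCC[CH2:7]1`

Notes to self on the sulfur step. S4 carries a formal positive charge and three groups: a methyl group, C8, and C2 of a cyclopentane ring. C8 carries a formal negative charge, one hydrogen and a furan ring, joined to it through a ring carbon. Next to C2 in the five-membered ring stands C7, and H7 is one of the hydrogens on C7.

The step as drawn: `C[S@@+:4]([CH-:8]c1ccoc1)[CH:2]1CCC[CH2:7]1>>C[S:4][CH2:8]c1ccoc1.C1C[CH:2]=[CH:7]C1`.

The step drawn here, read from left to right, is an alpha',beta elimination of a free sulfonium ylide over five centres, the ylide carbon taking the beta hydrogen, giving an alkene and a sulfide.

Reading the two sides of the drawing against each other: H7-C8 forms, H7-C7 breaks, C2-S4 breaks, and C7-C2 rises to a double bond. On the right, S4 keeps the methyl group and C8, and C8 now carries the former H7 and the furan ring. The ring that has lost S4 and H7 is a cyclopentene. Neither S4 nor C8 bears a formal charge there. That much comes from the drawing. The open part is the path itself.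

Unless the sentence names something else, read every energy as electronic energy at B3LYP-D3(BJ)/def2-SVP in the gas phase and every barrier as measured from the minimum at the reactant end of the path. For the bonds, the bond orders are of Wiberg's kind, in the IAO basis.

The atoms to watch along the way are H7, C7 and C8, and then the pair C2 and S4. At 24% of the stretch of the path in which the bonds change, the electronic energy at B3LYP-D3(BJ)/def2-SVP in the gas phase is 4.7 kcal/mol above the minimum at the reactant end of the path, with H7-C8 at 2.08 Å (bond order 0.08), H7-C7 at 1.12 Å (0.87), C2-S4 at 2.24 Å (0.51).

Where on the way does the transition state lie? The transition state is reached at 52% of the stretch of the path in which the bonds change.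

How high is it? The calculation gives a barrier of 8.2 kcal/mol at B3LYP-D3(BJ)/def2-SVP in the gas phase, in electronic energy, above the minimum at the reactant end of the path. A second level puts it at a barrier of 18.4 kcal/mol at ωB97M-V/def2-TZVP//B3LYP-D3(BJ)/def2-SVP in the gas phase, in electronic energy, above the minimum at the reactant end of the path.

How far have the bonds come at that saddle point, taken on average? At the transition state the three forming and breaking bonds stand, on average, at 35% of their change in bond order; under 40% counts as early and over 60% as late, so it is early; the per cent of the stretch measures something else, the place on the way.

Do H7-C7 and H7-C8 change together or one after the other? Along the path H7-C7 and H7-C8 change together.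

Where along the stretch does each of the three bonds reach the midpoint of its change? H7-C7 reaches half of its change at 59% of the stretch of the path in which the bonds change, and H7-C8 reaches half of its change at 60% of that stretch. For the sulfur bond, C2-S4 reaches half of its change at 50% of that stretch. Along the path the bonds change in one stage.

Now look at H7, C8 and C2-S4 once more. At 74% of the stretch of the path in which the bonds change, the electronic energy at B3LYP-D3(BJ)/def2-SVP in the gas phase is 10.5 kcal/mol below the minimum at the reactant end of the path, with H7-C8 at 1.12 Å (bond order 0.83), H7-C7 at 1.81 Å (0.09), C2-S4 at 2.56 Å (0.12).

The point at 74% of that stretch is not the path's end: its energy stands 21.4 kcal/mol above the minimum at the product end of the path. The full step comes with a reaction energy of -31.9 kcal/mol at B3LYP-D3(BJ)/def2-SVP in the gas phase, in electronic energy, between the minima at the two ends of the path.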